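`O=c1o[cH:6][c:1](C(F)(F)F)[cH:3][cH:9]1.CC(C)(C)[C:5]#[CH:4]>>CC(C)(C)[C:5]1=[CH:4][C@H:6]2OC(=O)[C@@H:9]1[CH:3]=[C:1]2C(F)(F)F`

`O=c1o[cH:6][c:1](C(F)(F)F)[cH:3][cH:9]1.O=[N+]([O-])c1ccc([C:5]#[CH:4])cc1>>O=C1O[C@H:6]2[C:1](C(F)(F)F)=[CH:3][C@@H:9]1[C:5](c1ccc([N+](=O)[O-])cc1)=[CH:4]2`

Taken from left to right as drawn, the one reaction is a Diels-Alder reaction of a 2-pyrone with an alkyne and so is the other.

The single change between the two reactions is the group on C5: a tert-butyl group in the tert-butyl member, a 4-nitrophenyl group in the 4-nitrophenyl member. In both members the left-hand side holds two molecules. One is the pyrone, a six-membered ring of one oxygen and five carbons, with a carbonyl carbon between the ring oxygen and C9 and a trifluoromethyl group on C1. The other is a terminal alkyne, C5 triple-bonded to C4, with a hydrogen on C4. The right-hand side holds one molecule, a bridged bicycle with C6 and C9 as bridgeheads, linked by three two-atom bridges: C4 and C5, C1 and C3, and the ring oxygen with the carbonyl carbon. Two bonds form, C9-C5 and C6-C4. No bond breaks. C9-C3 and C1-C6, drawn double in the pyrone, each drop to a single bond, and C3-C1 rises to a double bond. C5-C4 is a triple bond on the left-hand side and a double bond on the right-hand side. The changed group sits directly on an atom whose bonds change: on the left-hand side it is bonded to the alkyne carbon C5, and on the right-hand side to the alkene carbon C5, which also bears the new bond to C9.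

Which member has the lower, that is the more negative, reaction energy is said only for differences above 1.0 kcal/mol; only the kind of energy changes; level and medium stay B3LYP-D3(BJ)/def2-SVP and the gas phase; reactants and products keep the structures optimised at B3LYP-D3(BJ)/def2-SVP, where their harmonic frequencies are computed as well; for both members the reaction energy is taken between the separate, relaxed molecules of the two sides, right-hand side less left-hand side; the conditions behind a free energy are an ideal gas at 1 atm for each molecule, and 298.15 K; two molecules end as one in both reactions: translation and rotation are given up for vibration, a loss of entropy that the free energy counts and the electronic energy does not. Taken in electronic energy, the reaction energy is -39.8 kcal/mol in the tert-butyl member's case and -38.1 kcal/mol in the 4-nitrophenyl member's; the difference comes to 1.7 kcal/mol, and the lower value belongs to the tert-butyl member. In free energy, -21.7 kcal/mol is computed as the reaction energy of the tert-butyl member, -20.2 kcal/mol as that of the 4-nitrophenyl member: a difference of 1.5 kcal/mol, and the tert-butyl member lies lower. Run the 4-nitrophenyl member's reaction forwards and the tert-butyl member's backwards, on paper: the energy of that exchange is the 4-nitrophenyl member's reaction energy less the tert-butyl member's. On going from electronic energy to free energy the reaction energy of the tert-butyl member shifts by +18.1 kcal/mol, the one of the 4-nitrophenyl member by +17.9 kcal/mol; that takes the difference from +1.7 kcal/mol to +1.5 kcal/mol: a change of 0.2 kcal/mol. From 315 reactions of this class 533 pairs were formed and counted: the median shift of a reaction energy is 17.9 kcal/mol in size, the median change of a difference 0.6 kcal/mol; eight in ten differences change by 1.9 kcal/mol or less; for the 414 pairs that can be ranked in electronic energy, the ranking in free energy is the same in 359, reversed in 2 and too close to call in 53; this pair is part of that count. If the pair is a new one of this class, the difference in free energy can be put equal to the one in electronic energy, a rule that is off by 1.9 kcal/mol or less eight times out of ten; of the 414 ranked pairs the ranking survives in 359; the 0.6 kcal/mol of a difference compares with 17.9 kcal/mol for a reaction energy on its own: at least double; the accuracy of the harmonic treatment is not what these counts test. For this pair the rule is off by 0.2 kcal/mol, a miss within the 1.9 kcal/mol that covers eight pairs in ten; the ranking is the same both times: the tert-butyl member lies lower in electronic energy and in free energy.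

How often such an estimate holds was counted on some computed cases of the class; for further cases it may hold less often.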